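`CC(=O)[N-:6]/[N+:2](C)=[N:4]/C.CO[C:1](C)=[CH2:7]`

Two bonds have to be made here, N4-C7 and N6-C1, and you can read them from the reaction as drawn: `CC(=O)[N-:6]/[N+:2](C)=[N:4]/C.CO[C:1](C)=[CH2:7]>>CO[C@:1]1(C)[N:6](C(C)=O)[N:2](C)[N:4](C)[CH2:7]1`. What has to be broken? Nothing breaks outright. N4-N2 drops to a single bond, and C7-C1 drops to a single bond.

Now look at the partners. In `CC(=O)[N-:6]/[N+:2](C)=[N:4]/C`, N6 carries the negative charge and the acetyl group, N2 carries the positive charge and a methyl group, and N4 carries a methyl group of its own. In `CO[C:1](C)=[CH2:7]`, C1 carries the methoxy group and a methyl group, and C7 is the methylene end. The product, `CO[C@@:1]1(C)[CH2:7][N:4](C)[N:2](C)[N:6]1C(C)=O`, is a five-membered ring of C1, N6, N2, N4 and C7. As drawn, from left to right, this step is a 1,3-dipolar cycloaddition of an azimine to an alkene.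

The saddle point of this step has the exo shape. It was optimised at B3LYP-D3(BJ)/def2-SVP, as were the minima on both sides, and every other level you meet here is a single point on those geometries. So two questions are open. How high is the barrier, and how far does that number differ from level to level?

To fix the terms, unless something else is named, an energy here is an electronic energy at B3LYP-D3(BJ)/def2-SVP in the gas phase, and a barrier is counted from the separated molecules. Your starting figure is a barrier of 8.7 kcal/mol in electronic energy above the separated molecules at B3LYP-D3(BJ)/def2-SVP in the gas phase. Now take the other levels in turn, beginning with the one that shares the basis set. There the calculation arrives at a barrier of 19.5 kcal/mol in electronic energy above the separated molecules at B3LYP/def2-SVP//B3LYP-D3(BJ)/def2-SVP in the gas phase. Two levels with a second basis set remain. One of them yields a barrier of 17.3 kcal/mol in electronic energy above the separated molecules at ωB97M-V/def2-TZVP//B3LYP-D3(BJ)/def2-SVP in the gas phase. The other yields a barrier of 18.0 kcal/mol in electronic energy above the separated molecules at ωB97X-D/def2-TZVP//B3LYP-D3(BJ)/def2-SVP in the gas phase.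

What about the far end of the step, the product against the reactants? The geometry's own level gives a reaction energy of -43.9 kcal/mol in electronic energy between the separate, relaxed molecules of the two sides at B3LYP-D3(BJ)/def2-SVP in the gas phase. In the same order, you then have a reaction energy of -33.3 kcal/mol in electronic energy between the separate, relaxed molecules of the two sides at B3LYP/def2-SVP//B3LYP-D3(BJ)/def2-SVP in the gas phase. Next stands a reaction energy of -45.1 kcal/mol in electronic energy between the separate, relaxed molecules of the two sides at ωB97M-V/def2-TZVP//B3LYP-D3(BJ)/def2-SVP in the gas phase. The last entry is a reaction energy of -41.8 kcal/mol in electronic energy between the separate, relaxed molecules of the two sides at ωB97X-D/def2-TZVP//B3LYP-D3(BJ)/def2-SVP in the gas phase.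

Back to the barrier, and to the size of each shift. What does the dispersion term do to it? At B3LYP-D3(BJ)/def2-SVP, in electronic energy, the D3(BJ) dispersion term lowers the barrier, counted from the separated molecules, by 10.8 kcal/mol. And the two levels with the second basis set? Set against B3LYP-D3(BJ)/def2-SVP, ωB97M-V/def2-TZVP//B3LYP-D3(BJ)/def2-SVP raises the barrier, counted from the separated molecules, by 8.6 kcal/mol, both in electronic energy in the gas phase. For the remaining level, set against B3LYP-D3(BJ)/def2-SVP, ωB97X-D/def2-TZVP//B3LYP-D3(BJ)/def2-SVP raises the barrier, counted from the separated molecules, by 9.3 kcal/mol, both in electronic energy in the gas phase. Endo and exo go by the alkene's methyl group here, and not by its ether group.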